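In the enone `C[C:8](=[O:3])/[CH:9]=[C:7](/c1ccccn1)[CH3:1]`, C8 is a carbonyl carbon: it carries O3 and a methyl group and is bonded to C9, which bears one hydrogen. C9 is double-bonded to C7, and C7 bears a pyridine ring, attached through the ring carbon next to its nitrogen, and the methyl carbon C1, which holds H1. As drawn, the reaction is `C[C:8](=[O:3])/[CH:9]=[C:7](/c1ccccn1)[CH3:1]>>C/[C:8]([OH:3])=[CH:9]/[C:7](c1ccccn1)=[CH2:1]`. As drawn, from left to right, this step is a [1,5] sigmatropic shift of hydrogen from a methyl group, cis to the carbonyl group, to the oxygen of an enone or enal, giving a dienol. The hydrogen H1 starts on C1 and ends on O3: H1-C1 breaks and H1-O3 forms in the same step. Along the chain between these two atoms, C8-O3 drops to a single bond, C9-C8 rises to a double bond, C7-C9 drops to a single bond, and C1-C7 rises to a double bond. In the product `[CH2:1]=[C:7](/[CH:9]=[C:8](/C)[OH:3])c1ccccn1`, O3 is now a hydroxyl oxygen on C8, and C1 is a terminal methylene carbon double-bonded to C7. The geometries come from B3LYP-D3(BJ)/def2-SVP; the barriers, electronic energies in the gas phase, count from the reactant at its lowest located minimum. -0.3 kcal/mol: by so much this step's barrier moves from B3LYP/def2-SVP, 28.4 kcal/mol, to B3LYP-D3(BJ)/def2-SVP, 28.1 kcal/mol. In its class, 225 steps computed alike, the same change comes to -0.3 kcal/mol in the median and to between -0.6 kcal/mol and +0.2 kcal/mol in eight of ten: this step lies inside that span. Little comes from the class's median move, -0.3 kcal/mol, so look to the allowance; what carries over to a next step computed alike is the barrier at B3LYP/def2-SVP plus the class's median, with an allowance of 0.5 kcal/mol, as an estimate of the barrier at B3LYP-D3(BJ)/def2-SVP: in eight of ten cases or more a counted step stayed within the allowance. If nothing is added, this step's barrier at B3LYP/def2-SVP is 0.3 kcal/mol off the one at B3LYP-D3(BJ)/def2-SVP; the sum comes to 28.1 kcal/mol with the median, 0.0 kcal/mol away: within the allowance. This step belongs to the 225 steps counted.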